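Start with what sits on the reacting atoms. In the diene `[CH2:9]=[CH:4]/[CH:3]=[CH:6]/F`, C6 carries the fluorine and C9 is a plain methylene end. In the nitroso compound `C[N:7]=[O:2]`, N7 carries a methyl group and O2 carries nothing. Two bonds form, C6-N7 and C9-O2, and the product `CN1OCC=C[C@H]1F` is a six-membered ring with nitrogen and oxygen side by side. At the transition state the reacting atoms form a ring of six atoms, in the endo arrangement.

From the structures one would expect an easy addition. The forecaster reasoned that the pi bond of the nitroso group is weak and polarised, so the intrinsic climb should be small. It reasoned that the diene is drawn extended, so turning it to the cisoid form should add some cost. The fluorine was expected to add a small further amount. For the reaction energy, the forecaster argued that two pi bonds are traded for two sigma bonds, and that an unstressed ring with fluorine next to nitrogen should make the step clearly downhill.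

Now the convention: energies are given in electronic energy at ωB97M-V/def2-TZVP//B3LYP-D3(BJ)/def2-SVP in the gas phase, unless something else is named, and a barrier is counted from the separated molecules. For this saddle point the calculation finds a barrier in electronic energy above the separated molecules at ωB97M-V/def2-TZVP//B3LYP-D3(BJ)/def2-SVP in the gas phase that comes to 11.6 kcal/mol. On the height of the climb, the blind forecast of 13.0 kcal/mol for the barrier in electronic energy above the separated molecules at ωB97M-V/def2-TZVP//B3LYP-D3(BJ)/def2-SVP in the gas phase came out 1.4 kcal/mol too high, which counts as a hit. The product side comes out as a reaction energy in electronic energy between the separate, relaxed molecules of the two sides at ωB97M-V/def2-TZVP//B3LYP-D3(BJ)/def2-SVP in the gas phase that comes to -40.5 kcal/mol. The blind forecast of -28.0 kcal/mol for the reaction energy in electronic energy between the separate, relaxed molecules of the two sides at ωB97M-V/def2-TZVP//B3LYP-D3(BJ)/def2-SVP in the gas phase came out 12.5 kcal/mol too high.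

That same saddle point can be quoted in other kinds of energy. Zero-point energy is the vibrational energy that a molecule keeps even in its lowest state. Including it leads to a barrier in electronic energy with zero-point energy above the separated molecules at ωB97M-V/def2-TZVP//B3LYP-D3(BJ)/def2-SVP in the gas phase that comes to 13.9 kcal/mol. The next kind is a barrier in enthalpy above the separated molecules at ωB97M-V/def2-TZVP//B3LYP-D3(BJ)/def2-SVP in the gas phase that comes to 12.8 kcal/mol. After that comes a barrier in free energy (harmonic, 1 atm) above the separated molecules at ωB97M-V/def2-TZVP//B3LYP-D3(BJ)/def2-SVP in the gas phase that comes to 26.6 kcal/mol. Treating the soft vibrations differently yields a barrier in free energy (low modes after Grimme, 1 atm) above the separated molecules at ωB97M-V/def2-TZVP//B3LYP-D3(BJ)/def2-SVP in the gas phase that comes to 26.7 kcal/mol. With the other standard state one has a barrier in free energy (harmonic, 1 M) above the separated molecules at ωB97M-V/def2-TZVP//B3LYP-D3(BJ)/def2-SVP in the gas phase that comes to 24.7 kcal/mol.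

The level of theory is the next thing to vary: on the geometries optimised at B3LYP-D3(BJ)/def2-SVP, the saddle point's and those of the minima on both sides, the barrier in electronic energy above the separated molecules in the gas phase comes to 2.6 kcal/mol at B3LYP-D3(BJ)/def2-SVP, 6.8 kcal/mol at B3LYP-D3(BJ)/def2-TZVP, 7.2 kcal/mol at M06-2X/6-31G(d), 5.6 kcal/mol at PBE0-D3(BJ)/def2-TZVP and 11.6 kcal/mol at ωB97M-V/def2-TZVP. Against the level of the geometry, in electronic energy in the gas phase, the change from B3LYP-D3(BJ)/def2-SVP to B3LYP-D3(BJ)/def2-TZVP//B3LYP-D3(BJ)/def2-SVP raises the barrier, counted from the separated molecules, by 4.3 kcal/mol. Likewise, in electronic energy in the gas phase, the change from B3LYP-D3(BJ)/def2-SVP to M06-2X/6-31G(d)//B3LYP-D3(BJ)/def2-SVP raises the barrier, counted from the separated molecules, by 4.7 kcal/mol, and in electronic energy in the gas phase, the change from B3LYP-D3(BJ)/def2-SVP to PBE0-D3(BJ)/def2-TZVP//B3LYP-D3(BJ)/def2-SVP raises the barrier, counted from the separated molecules, by 3.0 kcal/mol.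

The medium is what remains. For the polar solvent, going from the gas phase to a conductor-like polarizable continuum model of acetonitrile at B3LYP-D3(BJ)/def2-SVP, in electronic energy, raises the barrier, counted from the separated molecules, by 1.6 kcal/mol, while going from the gas phase to the SMD (solvation model based on density) continuum model of acetonitrile at B3LYP-D3(BJ)/def2-SVP, in electronic energy, moves the barrier, counted from the separated molecules, by 0.8 kcal/mol, which counts as about the same. For the other solvent, going from the gas phase to a conductor-like polarizable continuum model of toluene at B3LYP-D3(BJ)/def2-SVP, in electronic energy, moves the barrier, counted from the separated molecules, by 0.9 kcal/mol, which counts as about the same, and going from the gas phase to the SMD (solvation model based on density) continuum model of toluene at B3LYP-D3(BJ)/def2-SVP, in electronic energy, moves the barrier, counted from the separated molecules, by 0.2 kcal/mol, which counts as about the same.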